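`N#Cc1cccc([C:3]#[C:5][CH2:6][O:7][CH:8]=[CH2:9])c1`

The ring in which the bonds change has six atoms, C3, C5, C6, O7, C8 and C9, and they belong to this reaction: `N#Cc1cccc([C:3]#[C:5][CH2:6][O:7][CH:8]=[CH2:9])c1>>N#Cc1cccc([C:3]([CH2:9][CH:8]=[O:7])=[C:5]=[CH2:6])c1`.

The step drawn here, read from left to right, is a propargyl Claisen-type [3,3]-sigmatropic rearrangement to an allene.

What is the molecule on the left? It is a propargyl vinyl ether. O7 is bonded on one side to the vinyl group, C8 and C9, and on the other to the methylene carbon C6. The alkyne, C5 and C3, stands next to C6.

What is the molecule on the right? It is an allene, with C3, C5 and C6 as its three carbons and C6 as its methylene end. C3 now bears a side chain of C9 and C8, an aldehyde with O7 as its carbonyl oxygen.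

Which bonds are new and which are gone? C9-C3 forms, joining the vinyl end to the far alkyne carbon. O7-C6 breaks, and the ether link is lost.

What do the remaining bonds of the ring do as drawn? C8-O7 rises to a double bond and C9-C8 drops to a single bond. C6-C5 rises to a double bond, and C5-C3 drops from a triple to a double bond.

What sits at the reacting atoms? C3 bears a benzene ring with a cyano group meta to it. C8 bears one hydrogen, and C6 and C9 are methylene carbons with two hydrogens each.

Throughout this class one molecule becomes another; both reaction energies are differences between the reactant and the product, each at its lowest located minimum, product side less reactant side; the geometries, the harmonic frequencies and the energies all come from one level, B3LYP-D3(BJ)/def2-SVP in the gas phase. For this step the calculation gives a reaction energy of -21.9 kcal/mol in electronic energy and of -22.6 kcal/mol with zero-point energy: its correction is -0.7 kcal/mol. With the count of molecules unchanged no vibration is won from free motion or lost to it; each vibration holds zero-point energy even at absolute zero, and the correction comes from how stiff the vibrations are on either side. Class aside, over 14,077 computed steps in which one molecule becomes another, none larger than 26 non-hydrogen atoms, the median correction is 0.0 kcal/mol, four in five from -0.9 kcal/mol to +1.8 kcal/mol; without a class to go by, the estimate is the electronic reaction energy itself, give or take 1.8 kcal/mol. Narrowed to this class (197 counted steps) the median correction is -0.9 kcal/mol and four in five fall between -1.2 kcal/mol and -0.3 kcal/mol; the step told here stands inside that range. The class's rule gives a further step's reaction energy with zero-point energy as its electronic reaction energy less 0.9 kcal/mol, give or take 0.6 kcal/mol, as far as that range reaches from the median; the two margins come from how far the corrections scatter; the error of the level itself is in neither. This step by the coarser rule: -21.9 kcal/mol unchanged, against -22.6 kcal/mol from the calculation, a gap of 0.7 kcal/mol, inside that rule's margin of 1.8 kcal/mol. By the class's median, -21.9 kcal/mol less 0.9 kcal/mol, the estimate for this step is -22.8 kcal/mol: a gap of 0.2 kcal/mol to the computed -22.6 kcal/mol, inside the class's margin of 0.6 kcal/mol; the nearer estimate is the class's.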